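Which bonds does `CO/[CH:5]=[CH:7]/[CH:4]=[CH:6]/C.FC(F)(F)[CH:3]=[O:8]>>CO[C@@H:5]1[CH:7]=[CH:4][C@H:6](C)[O:8][C@H:3]1C(F)(F)F` make and break, and what sits at each reacting atom? The step drawn here, read from left to right, is a hetero-Diels-Alder reaction of a diene with a heterodienophile. The bonds to be made are C5-C3 and C6-O8, both new on the product side. C3-O8, C5-C7 and C4-C6 each drop to a single bond, and C7-C4 rises to a double bond. The diene is an open chain of five carbons with both double bonds drawn trans: its end atom C5 carries a methoxy group and one hydrogen, its other end atom C6 carries a methyl group and one hydrogen, and the inner carbons C7 and C4 carry one hydrogen each. The heterodienophile is trifluoroacetaldehyde, whose carbonyl carbon C3 bears the trifluoromethyl group and one hydrogen, and whose oxygen O8 is bonded to C3 alone. The product is one molecule, a six-membered ring of one oxygen and five carbons, running O8, C3, C5, C7, C4, C6. In this ring, C3, C5 and C6 are stereocentres, each drawn with a defined configuration, and O8 stands between C3 and C6. A reaction energy is the difference between the separate, relaxed molecules of the two sides; one set of geometries, optimised at B3LYP-D3(BJ)/def2-SVP, serves both levels; all energies are electronic energies in the gas phase. At B3LYP/def2-SVP this step's reaction energy is -20.4 kcal/mol; at B3LYP-D3(BJ)/def2-SVP it is -29.1 kcal/mol; the shift is -8.7 kcal/mol. Over 648 counted steps of this class, shifts run from -8.3 kcal/mol to -5.1 kcal/mol in eight cases of ten, with a median of -6.7 kcal/mol; among those counted, this step lies under that span. Given a further step of the class, the class's rule gives its reaction energy at B3LYP-D3(BJ)/def2-SVP as the one at B3LYP/def2-SVP less 6.7 kcal/mol; the margin is 1.6 kcal/mol, that span's farthest reach from its median; what the margin covers is the shift's spread among the counted steps, not the error of either level. On this step: -20.4 kcal/mol less 6.7 kcal/mol gives -27.1 kcal/mol, where B3LYP-D3(BJ)/def2-SVP gives -29.1 kcal/mol; the difference, 2.0 kcal/mol, is outside the margin.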